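Start with the drawing. The azomethine ylide `[CH2-:4]/[N+:3](C)=[CH:1]/[C:6](C)=O` is common to both reactions: an acetyl group sits on C1, N3 in the middle bears a methyl group, and C4 is a plain methylene end. The hydroxymethyl member brings the alkene `C=C(C)CO` and is drawn as `C/[N+:3]([CH2-:4])=[CH:1]\[C:6](C)=O.C[C:8](CO)=[CH2:2]>>C[N:3]1[CH2:4][CH2:2][C@@:8](C)(CO)[C@H:1]1[C:6](C)=O`. The methoxy member brings `[CH2:2]=[C:8](C)OC` instead. In each alkene C2 is the terminal methylene and C8 carries a methyl group. The one change is the second group on C8, hydroxymethyl or methoxy, and C8 is itself an atom that gains a bond. C1-C8 forms and C4-C2 forms. The drawn product `CC(=O)[C@H]1N(C)CC[C@@]1(C)CO` holds a five-membered ring with one nitrogen in it.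

The forecaster reasoned that the acetyl group would draw density from C1 and leave C4 as the nucleophilic end of the ylide, but it was probably mistaken about that end, which in such an ylide is usually the enolate-like carbon, here C1. It reasoned that in the methoxy alkene C2 would be the nucleophilic carbon and C8 would carry positive character. Having taken C4 for the nucleophilic end, the forecaster argued that pairing C2 with C4 and C8 with C1 would be a mismatch, and it expected the methoxy group to work against the reaction. The forecaster judged the hydroxymethyl alkene close to neutral and expected no such penalty there. It thought a weak contact from the hydroxyl group to the acetyl oxygen or the nitrogen might also help. The forecaster concluded that the hydroxymethyl member would have the lower barrier, and it guessed a size for the gap.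

Energies now: unless something else is named, an energy here is an electronic energy at ωB97M-V/def2-TZVP on geometries from B3LYP-D3(BJ)/def2-SVP in the gas phase and a barrier is counted from the separated molecules. The members are compared by their exo transition states, and the endo ones are left out. Endo and exo go by the alkene's methyl group here, and not by the group that is varied. The blind forecast that the hydroxymethyl member would have the lower barrier holds: the barrier in electronic energy above the separated molecules at ωB97M-V/def2-TZVP//B3LYP-D3(BJ)/def2-SVP in the gas phase for the methoxy member, 10.6 kcal/mol, is higher than that for the hydroxymethyl member, 4.3 kcal/mol. As for the size of the gap, the blind forecast of 2.0 kcal/mol for the gap by which the hydroxymethyl member would lie below the other, both barriers taken in electronic energy above the separated molecules at ωB97M-V/def2-TZVP//B3LYP-D3(BJ)/def2-SVP in the gas phase, came out 4.3 kcal/mol too small. The barrier in electronic energy above the separated molecules at ωB97M-V/def2-TZVP//B3LYP-D3(BJ)/def2-SVP in the gas phase of the hydroxymethyl member lies 6.3 kcal/mol below that of the methoxy member.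

Next come the transition states, starting at C8, where the group sits. The bond orders are of Wiberg's kind, in the IAO basis and the charges are IAO charges, at B3LYP-D3(BJ)/def2-SVP. On the substituted carbon itself, the charge on C8 at the transition state of the hydroxymethyl member, 0.03 e, is more negative than that at the transition state of the methoxy member, 0.21 e. Across the forming C1-C8 bond, the charge on C1 at the transition state of the methoxy member, -0.22 e, is more negative than that at the transition state of the hydroxymethyl member, -0.19 e. Now the other new bond, C4-C2: the charge on C2 at the transition state of the methoxy member, -0.35 e, is more negative than that at the transition state of the hydroxymethyl member, -0.32 e. The two members are about the same in the mean share of their change in bond order that the two forming bonds have made, the charge on C4 and the synchronicity, all at the transition state. Bond by bond, at the transition state of the methoxy member, C1-C8 is less advanced than C4-C2, and C4-C2 is further along than C1-C8 at the transition state of the hydroxymethyl member. The transition state is early in both members.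

The step ends at the two ring products, and the reaction energy in electronic energy between the separate, relaxed molecules of the two sides at ωB97M-V/def2-TZVP//B3LYP-D3(BJ)/def2-SVP in the gas phase for the hydroxymethyl member, -62.0 kcal/mol, is lower than that for the methoxy member, -54.2 kcal/mol. Finally, a second look at the two barriers: the barrier in electronic energy above the separated molecules at B3LYP-D3(BJ)/def2-SVP in the gas phase for the hydroxymethyl member, -2.9 kcal/mol, is lower than that for the methoxy member, 4.8 kcal/mol.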